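The question is which bonds change in `O=[C:4]=[C:6](Br)Br.[CH:5]#[CH:2]>>O=[C:4]1[C:6](Br)(Br)[CH:2]=[CH:5]1`, and between which labelled atoms. Two bromine atoms sit on C6 and an oxygen on its neighbour C4, while C2 and C5 each carry one hydrogen. As drawn, from left to right, this step is a [2+2] cycloaddition of a ketene with an alkyne to a cyclobutenone. On the left stand two molecules: `O=[C:4]=[C:6](Br)Br`, dibromoketene, in which C6 is double-bonded to C4 and C4 is double-bonded to oxygen, and `[CH:5]#[CH:2]`, ethyne, in which C2 and C5 share a triple bond. On the right stands one molecule, `O=[C:4]1[CH:5]=[CH:2][C:6]1(Br)Br`, a dibromocyclobutenone. Two bonds form: C6-C2 joins the bromine-bearing carbon to one ethyne carbon, and C4-C5 joins the carbon bearing oxygen to the other. The product holds a four-membered ring. C6-C4 drops to a single bond, and C5-C2 drops to a double bond. No bond breaks outright. The comparison is of electronic energies in the gas phase; one set of geometries, optimised at B3LYP-D3(BJ)/def2-SVP, serves both levels; a reaction energy is the difference between the separate, relaxed molecules of the two sides. This step's reaction energy is -49.5 kcal/mol at B3LYP/def2-SVP and -54.2 kcal/mol at B3LYP-D3(BJ)/def2-SVP, a shift of -4.7 kcal/mol. For this class (76 counted steps), the median shift is -5.5 kcal/mol, with eight of ten between -7.5 kcal/mol and -4.1 kcal/mol; this step, one of those counted, lies inside that span. On a further step of the class, the class's rule gives its reaction energy at B3LYP-D3(BJ)/def2-SVP as the one at B3LYP/def2-SVP less 5.5 kcal/mol, usually to within 2.0 kcal/mol (how far the span above reaches from its median); the margin is on the shift between the two levels alone, not on how accurate either level is. For this step the rule yields -49.5 kcal/mol less 5.5 kcal/mol, that is -55.0 kcal/mol, where B3LYP-D3(BJ)/def2-SVP gives -54.2 kcal/mol, 0.8 kcal/mol away, inside the margin.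

How often such an estimate holds was counted on some computed cases of the class; for further cases it may hold less often.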